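Across the step `[Pd+:5](<-[OH:4][B-:3](O)([c:6]1sccc1)O)(<-[P:1](C(C)(C)C)(C(C)(C)C)C(C)(C)C)[c:2]1c2c(ccc1F)c(Nc1c3COC(C)(C)c3nc(-c3c[nH]nc3)n1)n[nH]2>>[Pd:5]([c:2]1c(F)ccc2c1[nH]nc2Nc1c2COC(C)(C)c2nc(-c2cn[nH]c2)n1)(<-[OH:4][B:3](O)O)(<-[P:1](C(C)(C)C)(C(C)(C)C)C(C)(C)C)[c:6]1sccc1`, Pd5-C6 forms and C6-B3 breaks. The step is a transmetalation from a bound boronate. Pd5 carries tri-tert-butylphosphine through P1. Pd5 also holds the aryl group through C2, a fluorinated indazole whose amino link leads to a fused pyrimidine bearing a pyrazole ring, and it holds the hydroxyl oxygen O4 of the boronate. B3 carries O4, further hydroxyl groups and the thienyl ring through C6, the carbon next to sulfur. The drawing places the positive charge on Pd5 and the negative charge on B3. The neural network potential OrbMol v2 gave energies and geometries.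

The forecaster worked from the drawing alone. It took palladium to be cationic, bearing the very bulky phosphine, the aryl group and the boronate oxygen O4, and it placed the thienyl carbon C6 already in the site opposite P1, with the ring of Pd5, O4, B3 and C6 preformed, so that little reorganisation was needed and the main motion was C6 sliding from boron to palladium. It reasoned that C6, the electron-rich position next to sulfur, was made still more nucleophilic by the anionic boron, which left the C6-B3 bond weak and polarised towards carbon, easy prey for the electrophilic metal. From this it forecast a modest barrier, pushed up somewhat by the strong donor P1 opposite C6, while the weak oxygen donor opposite C2 left the metal hungry for electrons. For the saddle point it pictured an early, ipso-substitution-like structure, with C6 almost bonded to Pd5 and the C6-B3 bond only moderately stretched. It judged the step clearly downhill, as the charge separation was neutralised, boron became a neutral, planar, conjugated acid held by O4, and palladium gained a true carbon bond. It allowed that the poor pairing of C6 with P1 and the weakened O4 donor took back part of that gain.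

C6 already touches Pd5 at the start, though the drawing shows no bond between the two. At the top of the barrier the four atoms on Pd5 pair off, C6 across from P1 and O4 across from C2. Pd5-C6 is 2.30 Å in the starting form, 2.14 Å at the top of the barrier and 2.02 Å in the final form, and C6-B3 runs from 1.66 Å in the starting form to 1.93 Å at the top of the barrier. The guess of 2.15 Å for the forming bond at the transition state lay 0.01 Å too long, and the forecast of 1.90 Å for the breaking bond at the saddle point was 0.03 Å too short. Pd5-P1 goes from 2.35 Å in the starting form to 2.40 Å at the top of the barrier and to 2.48 Å in the final form, and Pd5-C2 passes from 1.97 Å in the starting form to 1.98 Å at the top of the barrier and to 1.97 Å in the final form. In the starting form Pd5-O4 is 2.15 Å, at the top of the barrier 2.18 Å, and in the starting form the angle C6-Pd5-O4 is 69°, at the top of the barrier 76°, in the final form 80°. B3-O4 is 1.49 Å at the top of the barrier, against 1.54 Å in the starting form and 1.40 Å in the final form. The potential mimics ωB97M-V with def2-TZVPD. The energies of the same points complete the answer. The measure is gas-phase electronic energy, from the starting minimum. This step has a barrier of 6.2 kcal/mol. A single starting conformer underlies the barrier. On the barrier the forecaster said 10.0 kcal/mol, which is 3.8 kcal/mol too high. The step ends 8.8 kcal/mol below its start, and the same profile holds a barrier of 15.0 kcal/mol for the way back. The forecast of -16.0 kcal/mol for the end minus the start came out 7.2 kcal/mol too low. No further arrangement of the groups round palladium was computed.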